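Let us put the whole thing on the board and read it slowly: `N=[C:6]=[CH2:9].C=[CH:1][C:3](C)(N)[OH:8]>>[H]/N=[C:6](/[CH3:9])[CH:1]=C.C[C:3](N)=[O:8]`. Take the larger partner on the left. C3 carries four groups: a methyl group, an amino group, the hydroxyl oxygen O8 with its hydrogen H8, and a vinyl group joined through C1. Now the smaller partner. Its central carbon C6 stands between a nitrogen and the methylene carbon C9, with a double bond to each.

Now compare the right-hand side. C3 still holds its methyl and amino groups, and O8 is its carbonyl oxygen. C6 has picked up the vinyl group through C1, it keeps its double bond to nitrogen, and C9 has become a methyl group. So H8 has to pass from O8 to C9, and C1 has to pass from C3 to C6.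

In the language of bonds, C9-H8 and C6-C1 form, while O8-H8 and C3-C1 break. Meanwhile C3-O8 rises to a double bond and C9-C6 drops to a single bond. Two bonds form and two break. If we walk around H8, O8, C3, C1, C6 and C9, we have the ring of six atoms that the reacting atoms make at the transition state.

That leaves us with some open questions. Where on the path does the transition state lie? How high is it? Do the bonds change together, or one after the other?

We need our conventions on the board. For everything that comes, the level is B3LYP-D3(BJ)/def2-SVP in the gas phase and the energies are given in electronic energy, unless something else is named; a barrier is counted from the complex of the two partners. Likewise, charges are IAO charges and bond orders are Wiberg bond orders in the IAO basis.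

Let us go along the path from the reactant end. Look at how H8 stands to O8 and to C9, and at the gap from C1 to C6. At 26% of the stretch of the path in which the bonds change the electronic energy at B3LYP-D3(BJ)/def2-SVP in the gas phase is 47.1 kcal/mol above the complex of the two partners, with C9-H8 at 1.55 Å (bond order 0.23), C6-C1 at 2.09 Å (0.27), O8-H8 at 1.05 Å (0.65), C3-C1 at 1.59 Å (0.91).

Next we look for the top of the climb. Where does it lie? The transition state comes at 38% of the stretch of the path in which the bonds change, and judged by how far the bond changes have come, the transition state is central. How high is it? Here the calculation finds a 57.2 kcal/mol barrier in electronic energy above the complex of the two partners at B3LYP-D3(BJ)/def2-SVP in the gas phase, next to a 68.6 kcal/mol barrier in electronic energy above the complex of the two partners at ωB97M-V/def2-TZVP//B3LYP-D3(BJ)/def2-SVP in the gas phase.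

While we stand at the top, which of the two new bonds has come further? At the transition state, C6-C1 is less advanced than C9-H8. And how do the two bonds to the travelling hydrogen compare? O8-H8 and C9-H8 are about equally far along at the transition state.

Now for the sequence. Where does the breaking carbon-carbon bond stand relative to the other three? Along the path C9-H8 changes before C3-C1; along the path C6-C1 changes before C3-C1; along the path O8-H8 changes before C3-C1. How many stages does the path have? The path runs in one stage.

Then we go on along the path and read the same four bonds once more. At 98% of the stretch of the path in which the bonds change the electronic energy at B3LYP-D3(BJ)/def2-SVP in the gas phase is 2.5 kcal/mol above the complex of the two partners, with C9-H8 at 1.10 Å (bond order 0.91), C6-C1 at 1.52 Å (1.01), O8-H8 at 1.86 Å (0.04), C3-C1 at 2.21 Å (0.13). The point at 98% of that stretch is not the path's end: its energy stands 44.5 kcal/mol above the minimum at the product end of the path. The calculation gives a reaction energy in electronic energy between the minima at the two ends of the path at B3LYP-D3(BJ)/def2-SVP in the gas phase that comes to -42.0 kcal/mol.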